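How far along its path does the saddle point of this step lie, and does the step go with the others of its class?

Let us take the drawing slowly, atom by atom: `COC(=O)[C:4](/[CH:9]=[CH:8]/c1ccc(Br)cc1)=[N+:3]=[N-:2]>>COC(=O)[C:4]1=[CH:9][C@@H:8](c2ccc(Br)cc2)[N:2]=[N:3]1`. On the left stands one open chain. C4 is the carbon of the diazo group, and it has three neighbours: N3, the carbonyl carbon of a methyl ester group, and the vinyl carbon C9. So the ester group sits directly on C4. Beyond N3 lies the terminal nitrogen N2, which bears nothing further. N3 carries a formal positive charge and N2 a formal negative charge. C9 bears one hydrogen and is doubly bonded to C8. C8 also bears one hydrogen, and its remaining substituent is a phenyl ring with a bromine atom in the para position. Read along the chain and you pass N2, N3, C4, C9 and C8: five atoms in a row, with the bare nitrogen at one end, the aryl ring on the carbon at the other end, and the ester group on the middle atom.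

The step drawn here, read from left to right, is a 1,5-electrocyclisation of a vinyldiazo compound to a 3H-pyrazole.

Now compare the right-hand side with the left. C8-N2 forms, and this joins the two ends of the row. It is the one new bond in the drawing, and no bond between the labelled atoms breaks. The product therefore holds a five-membered ring, made of N2, N3, C4, C9 and C8. Inside that ring, C8-C9 and C4-N3 drop to single bonds and C9-C4 rises to a double bond, so the carbon-carbon double bond of the vinyl unit now ends at the carbon that holds the ester group. C4 keeps the ester group and C9 keeps its hydrogen. C8 now has four different neighbours: N2, C9, its hydrogen and the aryl ring. The product is drawn with one configuration at that carbon. The formal charges on N3 and N2 are gone, and the product is drawn as a neutral ring with no separated charges.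

Energies are electronic, at B3LYP-D3(BJ)/def2-SVP in the gas phase, counted from the minimum at the reactant end of the path; how far a bond has come means the share made of its change in Wiberg bond order between the path's two ends. This step's barrier is 27.7 kcal/mol and its reaction energy +8.0 kcal/mol. The saddle point has C8-N2 at 2.16 Å (bond order 0.43). 41%: so far the forming bond has come at the saddle point; over 58 steps of the class, computed alike, the median is 41%, and the middle eight tenths run from 38% to 43%: this step lies inside that span. Of these steps the half with a reaction energy of -2.4 kcal/mol or under has its saddle points at a median of 40%, the other half at 42%: in this class the bonds have come less far at the saddle points of the steps with the lower reaction energies; this step is of the half with the higher reaction energies. Taken class by class, 87 classes computed alike: the classes' saddle points lie at a median of 27% in the third with the most downhill median reaction energies (-107.9 kcal/mol to -31.5 kcal/mol), 39% in the middle third, 51% in the third at the uphill end (-9.5 kcal/mol to +39.7 kcal/mol); this step's class, at -2.4 kcal/mol, belongs to the last third; for related steps textbooks know this direction, the more downhill the earlier the saddle point, as the Hammond postulate. Within 3 points of the median of this step's class: there lie eight of ten or more of its steps, and so much a next step of the class has to allow for; less far the lower that next step's reaction energy. This step's reaction energy is better taken from ωB97M-V/def2-TZVP, which on the same geometries gives -2.2 kcal/mol. Whether the step is uphill or downhill therefore depends on the level. At ωB97M-V/def2-TZVP the median reaction energy for this step's class would be about -9 kcal/mol in place of -2.4 kcal/mol.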